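A: How high is the barrier of this step, and how far does that number differ from one level of theory to another?

B: Let us begin with the atoms that react. In `COc1ccccc1[S@@:5](C)=O`, the sulfur S5 carries a methyl group, an oxygen and a benzene ring, and the ring carbon next to the one bonded to S5 bears a methoxy group. In `C[C:2](=[O:7])[O:6][OH:9]`, O9 carries H9 and is bonded to O6. O6 sits on C2, and C2 also holds O7 and a methyl group. Written out in full, the step is `COc1ccccc1[S@@:5](C)=O.C[C:2](=[O:7])[O:6][OH:9]>>COc1ccccc1[S@@:5](C)(=O)=[O:9].C[C:2]([OH:7])=[O:6]`.

As drawn, from left to right, this step is an oxidation of a sulfoxide to a sulfone by a peracid.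

Now read the changes off the two sides. S5-O9 forms and H9-O7 forms, while O9-H9 breaks and O9-O6 breaks. As drawn, O6-C2 rises to a double bond and C2-O7 drops to a single bond.

The saddle point and the minima on both sides were optimised at B3LYP-D3(BJ)/def2-SVP, and each other level here is a single point on those geometries. That leaves three questions. How high does the saddle point stand above the separated molecules? How far does that number differ from level to level? What separates the two sides of the reaction at each level?

What follows is electronic energy at B3LYP-D3(BJ)/def2-SVP in the gas phase wherever nothing else is named, with each barrier counted from the separated molecules.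

Take the shifts before the barriers, beginning with the level that changes the basis set alone. Here, set against B3LYP-D3(BJ)/def2-SVP, B3LYP-D3(BJ)/def2-TZVP//B3LYP-D3(BJ)/def2-SVP moves the barrier, counted from the separated molecules, by 0.6 kcal/mol, which counts as about the same, both in electronic energy in the gas phase.

Next comes a different functional, paired with two basis sets in turn. With the first basis set, set against B3LYP-D3(BJ)/def2-SVP, M06-2X/6-311+G(d,p)//B3LYP-D3(BJ)/def2-SVP raises the barrier, counted from the separated molecules, by 14.0 kcal/mol, both in electronic energy in the gas phase. With the second, set against B3LYP-D3(BJ)/def2-SVP, M06-2X/def2-TZVP//B3LYP-D3(BJ)/def2-SVP raises the barrier, counted from the separated molecules, by 14.9 kcal/mol, both in electronic energy in the gas phase.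

Two levels remain, each with a functional of its own. For the first of them, set against B3LYP-D3(BJ)/def2-SVP, ωB97M-V/def2-TZVP//B3LYP-D3(BJ)/def2-SVP raises the barrier, counted from the separated molecules, by 11.7 kcal/mol, both in electronic energy in the gas phase. For the second, set against B3LYP-D3(BJ)/def2-SVP, ωB97X-D/def2-SVP//B3LYP-D3(BJ)/def2-SVP raises the barrier, counted from the separated molecules, by 10.7 kcal/mol, both in electronic energy in the gas phase.

So how high is the barrier itself at each level, taken in the same order? With the saddle point and the minima on both sides kept as optimised at B3LYP-D3(BJ)/def2-SVP, the barrier in electronic energy above the separated molecules in the gas phase comes to 5.4 kcal/mol at B3LYP-D3(BJ)/def2-SVP, 6.0 kcal/mol at B3LYP-D3(BJ)/def2-TZVP, 19.4 kcal/mol at M06-2X/6-311+G(d,p), 20.3 kcal/mol at M06-2X/def2-TZVP, 17.1 kcal/mol at ωB97M-V/def2-TZVP and 16.1 kcal/mol at ωB97X-D/def2-SVP.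

The last question concerns the two sides of the reaction, and the order of levels stays the same. It opens with a -50.9 kcal/mol reaction energy in electronic energy between the separate, relaxed molecules of the two sides at B3LYP-D3(BJ)/def2-SVP in the gas phase. Next comes a -66.7 kcal/mol reaction energy in electronic energy between the separate, relaxed molecules of the two sides at B3LYP-D3(BJ)/def2-TZVP//B3LYP-D3(BJ)/def2-SVP in the gas phase. Then stands a -54.0 kcal/mol reaction energy in electronic energy between the separate, relaxed molecules of the two sides at M06-2X/6-311+G(d,p)//B3LYP-D3(BJ)/def2-SVP in the gas phase. After that we have a -67.5 kcal/mol reaction energy in electronic energy between the separate, relaxed molecules of the two sides at M06-2X/def2-TZVP//B3LYP-D3(BJ)/def2-SVP in the gas phase. The fifth entry is a -68.5 kcal/mol reaction energy in electronic energy between the separate, relaxed molecules of the two sides at ωB97M-V/def2-TZVP//B3LYP-D3(BJ)/def2-SVP in the gas phase. The order closes with a -54.7 kcal/mol reaction energy in electronic energy between the separate, relaxed molecules of the two sides at ωB97X-D/def2-SVP//B3LYP-D3(BJ)/def2-SVP in the gas phase.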